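I start with what is drawn. `c1ccc([N+:1](=[CH2:8])[O-:3])cc1` carries a phenyl group on N1, and N1 also holds O3 and the bare methylene end C8. N1 bears the formal positive charge and O3 the formal negative one. `N#C[C:7](C#N)=[CH2:9]` carries two cyano groups on C7, and its other alkene carbon, C9, has only hydrogens. So one molecule offers the reacting ends O3 and C8, and the other offers C7 and C9. That allows two pairings, and I write both down.

The substituted carbon at oxygen path is `c1ccc([N+:1](=[CH2:8])[O-:3])cc1.N#C[C:7](C#N)=[CH2:9]>>N#C[C:7]1(C#N)[O:3][N:1](c2ccccc2)[CH2:8][CH2:9]1`. Here O3-C7 forms and C8-C9 forms, and the product is `N#CC1(C#N)CCN(c2ccccc2)O1`. The substituted carbon at carbon path is `c1ccc([N+:1](=[CH2:8])[O-:3])cc1.N#C[C:7](C#N)=[CH2:9]>>N#C[C:7]1(C#N)[CH2:8][N:1](c2ccccc2)[O:3][CH2:9]1`. Here C8-C7 forms and O3-C9 forms, and the product is `N#C[C:7]1(C#N)[CH2:9][O:3][N:1](c2ccccc2)[CH2:8]1`. In both, C8-N1 drops to a single bond and C7-C9 drops to a single bond. On each path the reacting atoms form a ring of five atoms at the transition state.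

What would one expect from the structures alone? The forecaster reasoned that the two cyano groups would pull electron density out of the double bond. It reasoned that C7 would be the place to hold negative charge once a bond began at C9. The forecaster thought that O3 would be the nucleophilic end of the other molecule and C8 the electrophilic end. It judged that O3 with C9 and C8 with C7 would be the matched pairing. The forecaster argued that the other pairing would push the negative oxygen onto C7 and would set two electrophilic carbons, C8 and C9, against each other. The forecaster expected that the substituted carbon at carbon path would have the lower barrier, and it guessed a size for the gap.

For energies, the level is ωB97M-V/def2-TZVP//B3LYP-D3(BJ)/def2-SVP in the gas phase and the energies are given in electronic energy, unless something else is named; a barrier is counted from the separated molecules. The blind forecast that the substituted carbon at carbon path would have the lower barrier holds: the barrier in electronic energy above the separated molecules at ωB97M-V/def2-TZVP//B3LYP-D3(BJ)/def2-SVP in the gas phase on the substituted carbon at oxygen path, 1.5 kcal/mol, is higher than that on the substituted carbon at carbon path, -2.0 kcal/mol. On the size of the gap, the blind forecast of 4.0 kcal/mol for the gap by which the substituted carbon at carbon path would lie below the other, both barriers taken in electronic energy above the separated molecules at ωB97M-V/def2-TZVP//B3LYP-D3(BJ)/def2-SVP in the gas phase, came out 0.5 kcal/mol too large, which counts as a hit.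

Now I commit to the comparison: the substituted carbon at carbon path is favoured over the substituted carbon at oxygen path, of the paths computed, and the barrier in electronic energy above the separated molecules at ωB97M-V/def2-TZVP//B3LYP-D3(BJ)/def2-SVP in the gas phase of the substituted carbon at oxygen path lies 3.5 kcal/mol above that of the substituted carbon at carbon path. The levels tried split on this order, and I keep the level named with each energy. Beside it I set a second comparison: the barrier in electronic energy above the separated molecules at B3LYP-D3(BJ)/def2-SVP in the gas phase on the substituted carbon at carbon path, -5.6 kcal/mol, and that on the substituted carbon at oxygen path, -5.9 kcal/mol, are about the same. The products come next: the reaction energy in electronic energy between the separate, relaxed molecules of the two sides at ωB97M-V/def2-TZVP//B3LYP-D3(BJ)/def2-SVP in the gas phase on the substituted carbon at oxygen path, -32.5 kcal/mol, is higher than that on the substituted carbon at carbon path, -34.5 kcal/mol.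

Then I walk into the transition states and ask how far each new bond has come. By bond order is meant the Wiberg bond order in the IAO basis, by charge the IAO charge, at B3LYP-D3(BJ)/def2-SVP. The transition state is early in both paths.

I take the substituted carbon at oxygen path. C8-C9 has covered 41% of the way to its product bond order at the transition state of the substituted carbon at oxygen path, and O3-C7 has covered 15% of the way to its product bond order. At the transition state of the substituted carbon at oxygen path, C8-C9 is further along than O3-C7.

I take the substituted carbon at carbon path. C8-C7 has covered 23% of the way to its product bond order at the transition state of the substituted carbon at carbon path, and O3-C9 has covered 53% of the way to its product bond order. At the transition state of the substituted carbon at carbon path, C8-C7 is less advanced than O3-C9.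

Now the charges at these saddle points. The oxygen end comes to a charge of -0.39 e on O3 at the transition state of the substituted carbon at oxygen path, next to a charge of -0.37 e on O3 at the transition state of the substituted carbon at carbon path. C8 is the methylene end on both paths. The charge on C8 at the transition state of the substituted carbon at oxygen path, -0.20 e, is more negative than that at the transition state of the substituted carbon at carbon path, -0.14 e. Does the charge on C8 at the transition state go along with the barrier here? In this pair the lower barrier in electronic energy above the separated molecules at ωB97M-V/def2-TZVP//B3LYP-D3(BJ)/def2-SVP in the gas phase goes with the less negative charge on C8 at the transition state.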